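Which groups sit on or next to the reacting atoms in `C=C[C:9]#[N+:4][O-:5].O=C1C=CC(=O)[CH:6]=[C:1]1Br>>C=C[C:9]1=[N:4][O:5][C@@H:6]2C(=O)C=CC(=O)[C@:1]12Br`?

As drawn, from left to right, this step is a 1,3-dipolar cycloaddition of a nitrile oxide to an alkene.

The nitrile oxide is `C=C[C:9]#[N+:4][O-:5]`. Its carbon C9 carries a vinyl group and is joined by a triple bond to N4, which in turn carries O5. N4 bears a formal positive charge and O5 a formal negative charge. The alkene is `O=C1C=CC(=O)[C:1](Br)=[CH:6]1`, a six-membered ring with two carbonyl groups and two carbon-carbon double bonds. The reacting double bond is C1-C6: C1 carries a bromine atom, C6 carries a hydrogen, and each of them is bonded to a carbonyl carbon of the ring.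

What stands on the product side? One molecule, `C=C[C:9]1=[N:4][O:5][C@@H:6]2C(=O)C=CC(=O)[C@:1]12Br`, with no formal charges. Its five-membered ring runs through C9, N4, O5, C6 and C1, and it shares the C1-C6 edge with the six-membered ring.

Which bonds are new, and which are gone? Two bonds form, C9-C1 and O5-C6. C1-C6 drops to a single bond, and C9-N4, triple in the nitrile oxide, is drawn double in the product. C1 now carries the bromine atom and three ring carbons, and C6 carries O5, its hydrogen and two ring carbons.

Reaction energies are differences between the separate, relaxed molecules of the two sides; the comparison is of electronic energies in the gas phase; one set of geometries, optimised at B3LYP-D3(BJ)/def2-SVP, serves both levels.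

This step's reaction energy reads -32.4 kcal/mol at B3LYP-D3(BJ)/def2-SVP and -27.5 kcal/mol at B3LYP-D3(BJ)/def2-TZVP, a shift of +4.9 kcal/mol.

Within the class, over 1,539 counted steps, the shift has its median at +4.4 kcal/mol; +3.3 kcal/mol to +5.6 kcal/mol holds eight of ten; this step is among those counted and lies inside that span.

With a further step of this class in hand, the class's rule gives that step's reaction energy at B3LYP-D3(BJ)/def2-TZVP as the one at B3LYP-D3(BJ)/def2-SVP plus 4.4 kcal/mol, usually to within 1.2 kcal/mol, that span's farthest reach from its median; that margin is on the change of level alone.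

Worked on this step, -32.4 kcal/mol plus 4.4 kcal/mol makes -28.0 kcal/mol, where B3LYP-D3(BJ)/def2-TZVP gives -27.5 kcal/mol, 0.5 kcal/mol away, inside the margin.

How often such an estimate holds was counted on some computed cases of the class; for further cases it may hold less often.

This step's reaction energy is better taken from ωB97M-V/def2-TZVP, which on the same geometries gives -39.1 kcal/mol.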